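`[H]/N=[C:2](/C)[NH2:3].N[CH:1]=[O:7]`

Reactants first. `[H]/N=[C:2](/C)[NH2:3]` has C2 bearing a methyl group, a double-bonded nitrogen with one hydrogen on it, and the amino nitrogen N3. The other reactant, `O=[CH:1][NH2:10]`, has C1 bearing the hydrogen H1, a double-bonded oxygen and the nitrogen N10, and H10 is one of the two hydrogens on N10. Channel 1 labels that same oxygen O7: `N[CH:1]=[O:7]`.

The fork. Channel 1 as drawn is `[H]/N=[C:2](/C)[NH2:3].N[CH:1]=[O:7]>>[H]/N=[C:2](/C)[O:7][CH:1](N)[NH2:3]`. N3-C1 and C2-O7 form, C2-N3 breaks, and C1-O7 drops to a single bond. The reacting atoms form a ring of four atoms at the transition state, and the product side is one molecule. Channel 2 as drawn is `[H]/N=[C:2](/C)[NH2:3].O=[CH:1][NH2:10]>>[H]/N=[CH:2]/C.O=[C:1]=[NH:10].[NH3:3]`. C2-H1 and N3-H10 form, C1-H1, N10-H10 and C2-N3 break, and N10-C1 rises to a double bond. Here the reacting atoms form a ring of six atoms at the transition state. The product side is three molecules: `[H]/N=C/C`, `N=C=O` and `N`.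

The forecaster reasoned that each partial bond of the four-membered ring would be of a sensible kind. It thought that N3 would reach a carbonyl carbon as a nucleophile. It argued that O7 would reach a C2 that should grow more electrophilic as its own nitrogen departs. The forecaster expected channel 2 to be the more demanding one. It reasoned that moving H1 onto C2 as a hydride would be disfavoured because it mistook C2 for an electron-rich centre, whereas an amidine carbon is partially positive, though only weakly electrophilic. It thought that C1-H1 would be strong. The forecaster judged that fragmentation into three small molecules would be costly, and it expected the barrier to sit above the product energy. The forecaster judged that channel 1 should have the lower barrier, and it guessed a figure for the gap.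

The level is B3LYP-D3/TZVP in the gas phase and the energies are given in electronic energy, unless something else is named; a barrier is counted from the separate reactants, each as the data set optimised it on its own. The energies are the RGD1 data set's own, at B3LYP-D3/TZVP; the set assigned each saddle point to its reaction with a trained classifier and reports no path followed from any of them at a DFT level; bond orders and charges are ours, at B3LYP-D3(BJ)/def2-SVP on the data set's geometries. The two barriers side by side: the blind forecast that channel 1 would have the lower barrier holds: the barrier in electronic energy at B3LYP-D3/TZVP in the gas phase (above the separate reactants, each as the data set optimised it on its own) on channel 2, 64.1 kcal/mol, is higher than that on channel 1, 56.6 kcal/mol. The blind forecast of 22.0 kcal/mol for the gap by which channel 1 would lie below the other, both barriers taken in electronic energy at B3LYP-D3/TZVP in the gas phase (above the separate reactants, each as the data set optimised it on its own), came out 14.5 kcal/mol too large. On the product sides: the reaction energy in electronic energy at B3LYP-D3/TZVP in the gas phase (between the molecules of the two sides, each as the data set optimised it on its own) on channel 2, 18.9 kcal/mol, is higher than that on channel 1, 10.0 kcal/mol.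

Now the geometry. At the saddle point of channel 1 the optimised structure has N3-C1 at 1.55 Å and C2-O7 at 1.85 Å and C2-N3 at 1.72 Å at the transition state of channel 1. How far each bond has changed needs a scale: the bond orders are of Wiberg's kind, in the IAO basis, at B3LYP-D3(BJ)/def2-SVP on the data set's geometries. On average the three forming and breaking bonds stand at 56% of their change in bond order at the transition state of channel 1. Channel 2 has five forming and breaking bonds to look at, and its saddle point shows C2-H1 at 1.36 Å and N3-H10 at 1.06 Å and C1-H1 at 1.33 Å and N10-H10 at 1.73 Å and C2-N3 at 1.83 Å at the transition state of channel 2. On average the several forming and breaking bonds stand at 62% of their change in bond order.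

The barriers once more: the barrier in electronic energy at B3LYP-D3/TZVP in the gas phase (above the separate reactants, each as the data set optimised it on its own) of channel 2 lies 7.5 kcal/mol above that of channel 1. No winner is named among these channels: the data set holds further channels from this reactant that are not told here.

What sets the two saddle points apart? One contrast: the synchronicity at the transition state of channel 2, 0.85, is larger than that at the transition state of channel 1, 0.79. On position: the transition state of channel 1 is central, and the transition state of channel 2 is late. Inside channel 1, two comparisons around N3-C1: at the transition state of channel 1, N3-C1 is further along than C2-O7, and at the transition state of channel 1, C2-N3 is less advanced than N3-C1. Inside channel 2, around N3-H10: N3-H10 is further along than C2-H1 at the transition state of channel 2, at the transition state of channel 2, C1-H1 is less advanced than N3-H10, and at the transition state of channel 2, C2-N3 is less advanced than N3-H10. Around N10-H10, the remaining comparisons: at the transition state of channel 2, C2-H1 is less advanced than N10-H10, at the transition state of channel 2, C1-H1 is less advanced than N10-H10, and at the transition state of channel 2, N10-H10 is further along than C2-N3.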